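`O=C1N[C@@](c2ccccc2)(C(N1[CH2:9][N:6]1[CH2:3][CH2:2][N:4]([CH2:8][CH2:7]1)[C:5](=O)[O:1]CC)=O)C1CC1`

Start with the part that moves, the piperazine ring C8-C7-N6-C3-C2-N4 in this molecule:

`O=C1N[C@@](c2ccccc2)(C(N1[CH2:9][N:6]1[CH2:3][CH2:2][N:4]([CH2:8][CH2:7]1)[C:5](=O)[O:1]CC)=O)C1CC1`

Notice that N4 and N6 face each other across the ring, with C2-C3 on one side and C7-C8 on the other. N4 carries the ethyl carbamate through C5, and N6 carries C9, the methylene that leads to the hydantoin ring with its phenyl and cyclopropyl groups. The motion is a piperazine ring passing out of its chair. C9 on N6 is equatorial in the starting chair. The origin of the energies and geometries is a neural network potential named OrbMol v2. Before you read any energy, try the forecast yourself from the drawing alone.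

The forecaster began with the two different nitrogens. N4 shared its lone pair with C5 and sat almost planar, which flattened that end of the ring and removed one set of gauche and eclipsing penalties, so the ring seemed somewhat easier to distort than cyclohexane, the natural upper reference. The path was pictured through a half-chair-like region, with the torsions around C2-C3 and C7-C8 forced towards eclipsing; those carbon-carbon bonds were taken to carry most of the strain, and the torsions around the nitrogens to cost less. The forecaster therefore put the barrier a little below the carbocyclic value. The end form was placed somewhat under the usual penalty for a twist form, as a planar carbamate nitrogen suited that shape fairly well. The hydantoin group on C9 was thought to swing away and add little strain, while imperfect overlap between N6 and a hydantoin carbonyl was mistakenly taken to cost a small amount; in fact the saturated C9 keeps N6 out of conjugation with both hydantoin carbonyls. The groups lay too far apart for more than a weak contact, and the phenyl and cyclopropyl groups were remote spectators.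

What does the calculation find? A chair stands at the start and a boat-like form at the end. How does the ring get there? The ring's puckering amplitude goes from 0.56 Å in the chair to 0.62 Å at the transition state and to 0.72 Å in the boat-like form. The angle sum at N6 goes from about 340° in the chair to 337° in the transition structure and to about 345° in the boat-like form. What happens at the carbamate on C5? The tilt about C5-N4, counted from flat, is about 0° at the transition state. The potential approximates ωB97M-V with def2-TZVPD. Now for the energies, beginning with the reference point. Barriers start from the starting form, as gas-phase electronic energy, unless said otherwise. The computation gives a barrier of 7.8 kcal/mol in electronic energy and a free energy barrier of 8.2 kcal/mol at 298 K (Grimme's treatment of low modes). One initial conformer stands behind the barrier. The forecast of 9.5 kcal/mol for the barrier in electronic energy came out 1.7 kcal/mol too high. Where does the climb end? The second minimum sits 5.8 kcal/mol above the first in electronic energy. In free energy at 298 K the end lies at 5.4 kcal/mol against the start. The boat-like form sits behind a barrier of 2.0 kcal/mol in electronic energy for the way back. The step ends before the opposite chair, which was not calculated. The guess for end minus start in electronic energy, 5.0 kcal/mol, ended up 0.8 kcal/mol too low.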